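Read the drawing from its reacting atoms: `c1cc(-c2ncco2)cc([C:5]2=[CH:3][C:6](=[O:8])[C:4](=[O:10])[O:2]2)c1>>c1cc(-c2ncco2)cc([C:5]([CH:3]=[C:6]=[O:8])=[O:2])c1.[C-:4]#[O+:10]`.

The step drawn here, read from left to right, is a loss of carbon monoxide from a furan-2,3-dione to an alpha-oxoketene.

What sits on the reacting atoms? The reactant is a five-membered ring of four carbons and one oxygen. C5 bears an aryl group, a benzene ring with an oxazole ring in the meta position, joined to it through the oxazole carbon that lies between nitrogen and oxygen. C5 is also bonded to O2 and, by a double bond, to C3, which carries one hydrogen. C6 and C4 are neighbouring carbonyl carbons, C6 with O8 and C4 with O10, and O2 links C4 to C5.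

Which bonds break? Two bonds break, O2-C4 and C4-C6. C4 leaves the ring with O10 as carbon monoxide, and C4-O10, drawn double in the reactant, is drawn triple in that product.

What do the remaining ring atoms become? O2-C5 rises to a double bond, and C5 is a ketone carbon in the open-chain product. C3-C5 drops to a single bond. C6-C3 rises to a double bond. C6 is the ketene carbon, doubly bonded to both C3 and O8.

The structures are the gas-phase ones throughout, and a solvent model is laid on them in single-point calculations; every barrier here is an electronic energy at B3LYP-D3(BJ)/def2-SVP; each barrier stands above the reactant at its lowest located minimum.

From the gas phase to a conductor-like polarizable continuum model of acetonitrile this step's barrier goes from 28.1 kcal/mol to 31.5 kcal/mol; the shift with the change of medium is +3.4 kcal/mol.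

Among the steps counted for the class, 368 in all, the median of the shifts is +3.1 kcal/mol, and +1.8 kcal/mol to +3.7 kcal/mol is the span of eight in ten; this step belongs to those counted and lies within that span.

As for a further step of this class, its barrier in the gas phase plus 3.1 kcal/mol stands for the one in the conductor-like model of acetonitrile, plus or minus 1.3 kcal/mol, the span's greatest distance from the median; the margin speaks of the shift alone and leaves open whether the continuum model is right.

Worked through for this step, 28.1 kcal/mol plus 3.1 kcal/mol equals 31.2 kcal/mol; the barrier computed in the conductor-like model of acetonitrile is 31.5 kcal/mol, a distance of 0.3 kcal/mol, inside the margin; with nothing added the gap would be 3.4 kcal/mol.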